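Which groups sit on or next to the reacting atoms? The reaction as drawn is `C[C@H:5]1[CH:8]=[C:3](c2cccc(F)c2)[CH2:6][C:7]1=[O:4]>>C/[CH:5]=[CH:8]/[C:3](c1cccc(F)c1)=[CH2:6].[C-:7]#[O+:4]`. The reactant is a five-membered ring of C5, C8, C3, C6 and C7. C7 is the ketone carbon, double-bonded to O4 and flanked by C5 and C6. C5 carries a methyl group and one hydrogen, and it is the stereocentre of the ring. C6 is a methylene carbon with two hydrogens. C3 carries the fluorophenyl group and stands in a double bond to C8, which carries one hydrogen.

What happens at the ketone carbon? C5-C7 breaks and C6-C7 breaks, so C7 leaves the ring with O4 as carbon monoxide, `[C-:7]#[O+:4]`. The two bonds are different as drawn: C5-C7 ends at the carbon with the methyl group, and C6-C7 ends at the methylene carbon beside C3. C7-O4 rises to a triple bond, and the two atoms of the fragment carry formal charges of opposite sign.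

What becomes of the four ring carbons left behind? They make up the open chain of the diene `[CH2:6]=[C:3](/[CH:8]=[CH:5]/C)c1cccc(F)c1`, whose ends are C5 and C6, the two carbons that held C7. C8-C3 drops to a single bond, while C5-C8 and C3-C6 each rise to a double bond. C5 is a stereocentre no longer. No hydrogen changes place, and the methyl group and the fluorophenyl group stay on their carbons.

So two bonds break, none forms, and the other four changes are changes of bond order, all in this one step. How high is its barrier?

Each number in a solvent rests on single points at the gas-phase geometries, in electronic energy at B3LYP-D3(BJ)/def2-SVP, and is set against the gas phase; the barrier is counted from the minimum at the reactant end of the path; up to 0.5 kcal/mol counts as about the same. For this step the calculation finds a barrier of 52.9 kcal/mol in the gas phase. With the conductor-like model, acetonitrile raises the barrier by 2.1 kcal/mol; toluene raises it by 1.1 kcal/mol. With SMD, acetonitrile raises the barrier by 3.5 kcal/mol; toluene raises it by 2.6 kcal/mol. For toluene SMD leaves the barrier 1.5 kcal/mol above the conductor-like model's, the larger of the two gaps between the models.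

Where does the charge of the reacting atoms stand at the saddle point? By charge is meant the IAO charge. The labelled atoms are the five ring atoms of the reactant and the ketone oxygen O4, and at them C5-C7 and C6-C7 break, C7-O4 rises to a triple bond, C8-C3 drops to a single bond, and C5-C8 and C3-C6 rise to double bonds. The labelled atoms bear 0.42 e less charge, whatever its sign, at the transition state than at the reactant end of the path. In every 100 steps computed alike whose labelled atoms bear over 0.10 e less charge, signs aside, at the transition state, acetonitrile in the conductor-like model lowers the barrier in 31, raises it in 33 and leaves it about the same in 36: this step belongs to the 33 with the higher barrier; in SMD acetonitrile raises this step's barrier.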